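On the left of `C[C:5](=O)[O:4]/[C:2](C)=[CH:7]\[C:6](c1ccoc1)=[O:3]>>C[C:5](=O)[O:3]/[C:6](c1ccoc1)=[CH:7]\[C:2](C)=[O:4]`, an acetyl group sits on O4, and O4 is bonded to C2. C2 carries a methyl group and is double-bonded to C7, which bears one hydrogen. C7 is joined to C6, the carbonyl carbon of a ketone whose oxygen is O3. C6 carries a furan ring, attached through a ring carbon that is not bonded to the ring oxygen. The starting molecule is an acetate at one end of a chain of three carbons, C2, C7 and C6, and a ketone at the other end of that chain. The acetyl group crosses from one oxygen to the other: O3-C5 forms and O4-C5 breaks. Along the chain, C2-O4 rises to a double bond and O3-C6 drops to a single bond, while C6-C7 rises to a double bond and C7-C2 drops to a single bond. What is new in the product is an acetate oxygen, O3, on C6, which now bears the alkene, and a methyl ketone at C2, with O4 as its carbonyl oxygen.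

As drawn, this reaction is a 1,5-shift of an acyl group between the two oxygens of an enol ester of a 1,3-dicarbonyl compound; a card (the numbers of one class's reactions, counted together) of that class is counted over 35 such reactions that we have computed ourselves; these reactions all start from an enol formate, acetate or other ester formed at the acetyl group of a 1,3-diketone, or an enol acetate formed at the formyl group of a 3-oxoaldehyde; they have 14 to 23 non-hydrogen atoms in all. Energies are electronic energies at ωB97M-V/def2-TZVP//B3LYP-D3(BJ)/def2-SVP in the gas phase; a barrier counts from the minimum at the reactant end of the path. With 14.5 kcal/mol as their median, eight of ten of the card's barriers fall between 12.4 kcal/mol and 16.6 kcal/mol. The card's test on itself: each member is left out in turn and given the median of the others; the mean absolute error is 1.1 kcal/mol, and 77% of the estimates lie within two kcal/mol. Estimated from the other members alone, this reaction's barrier is 14.5 kcal/mol. This reaction's barrier from the calculation itself is 13.7 kcal/mol. Held against the range that eight in ten of the card's barriers fill, this barrier lies inside it. The estimate stands 0.8 kcal/mol too high, which is smaller than the 1.1 kcal/mol that the card errs by on the mean. At the saddle point, for O3-C5 eight of ten of the card's reactions have 1.67 Å to 1.78 Å, the card estimates 1.75 Å, and the calculation gives 1.74 Å; for O4-C5 eight of ten of the card's reactions have 1.68 Å to 1.80 Å, the card estimates 1.76 Å, and the calculation gives 1.74 Å.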